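Here is the molecule you asked about, `c1cccc[c:1]1[C:4](=[O:5])[NH:3][c:7]1[n:2]ccc(-c2[nH]c3c(C(NCC3)=O)c2)n1`, and your question is how its amide turns. Let us walk along it from the lactam end. The lactam carbonyl sits in a ring that shares an edge with a pyrrole. Follow the pyrrole past its ring nitrogen to the carbon that carries a pyrimidine. In that pyrimidine, C7 stands between N2 and the other ring nitrogen, and C7 holds N3 outside the ring. N3 carries H3 and the carbonyl carbon C4, and C4 holds O5 and, through C1, a phenyl ring. The moving part is C4-N3. The motion is a rotation about the carbon-nitrogen bond in an N-aryl amide. Beside that bond sit H3 and C7 on the nitrogen end, O5 and C1 on the carbon end. A neural network potential named OrbMol v2 supplied both geometries and energies. The drawing leaves several things open, and we can take them as questions.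

Which group faces O5 at each end of the motion? In the starting form H3 stands on the side of O5, and in the final form C7 does. The torsion angle O5-C4-N3-H3 is about 10° in the starting form, 78° at the top of the barrier and about 170° in the final form. The torsion O5-C4-N3-C7 runs from about -150° in the starting form to -64° at the top of the barrier and to about -5° in the final form. What does the turning bond itself do? C4-N3 is 1.45 Å at the top of the barrier, against 1.39 Å in the starting form and 1.38 Å in the final form. At the top of the barrier both groups on N3 lean toward O5, one on each face of the carbonyl plane. Does the nitrogen stay in one plane with its neighbours? The sum of the three bond angles at N3 is 358° in the starting form, about 350° at the top of the barrier and 360° in the final form. Does the pyrimidine keep its place against the amide? The tilt about N3-C7, counted from flat, goes from about 0° in the starting form to about 25° at the top of the barrier and to about 5° in the final form. Does the phenyl end take part? C4-C1 turns as well on the way, and C4-C1 is 1.50 Å in the starting form, 1.49 Å at the top of the barrier and 1.50 Å in the final form. OrbMol v2 imitates ωB97M-V/def2-TZVPD. What, then, does the turn cost? Counting starts at the starting form, with gas-phase electronic energy. The climb takes a 10.3 kcal/mol barrier. The barrier is that of a single initial conformer. The step ends 1.1 kcal/mol above its start, and that leaves a barrier of 9.2 kcal/mol for the way back. Only one of the two paths over the top was calculated.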